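Student: How high is the barrier for this alkyne and this boron compound, and how much does the number depend on the level of theory?

Tutor: Begin with what sits on the reacting atoms, before any number. The alkyne is `Fc1cc(F)cc([C:3]#[CH:1])c1`. C1 is the terminal carbon and carries one hydrogen. C3, at the other end of the triple bond, carries a benzene ring, and that ring has two fluorine atoms, each meta to the alkyne. The boron compound is `C[B:4](Cl)[Cl:7]`. B4 carries a methyl group and two chlorine atoms, and one of these chlorines bears the label Cl7. Now put both sides of the step next to each other: `Fc1cc(F)cc([C:3]#[CH:1])c1.C[B:4](Cl)[Cl:7]>>C[B:4](Cl)/[CH:1]=[C:3](/c1cc(F)cc(F)c1)[Cl:7]`. On the right, B4 stands on C1 with its methyl group and its remaining chlorine, and Cl7 stands on C3, which still carries the ring. C1 keeps its hydrogen. So two bonds form, C1-B4 and C3-Cl7, and B4-Cl7 breaks. As drawn, from left to right, this step is a haloboration of an alkyne, boron and the halogen adding to one side over four centres.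

The drawing leaves the energies open. How high does the saddle point between the two sides stand? What reaction energy goes with the step? And how far apart do those numbers lie from one level of theory to the next? The saddle point and the minima on both sides were optimised at B3LYP-D3(BJ)/def2-SVP, and each further level below is a single point on those structures. The setting, unless another is named: electronic energy, B3LYP-D3(BJ)/def2-SVP, the gas phase, with a barrier measured from the separated molecules.

For the saddle point itself, the calculation gives an 11.5 kcal/mol barrier at B3LYP-D3(BJ)/def2-SVP in the gas phase, in electronic energy, above the separated molecules. The step as a whole comes out with a reaction energy of -19.4 kcal/mol at B3LYP-D3(BJ)/def2-SVP in the gas phase, in electronic energy, between the separate, relaxed molecules of the two sides. Each shift below is counted from this pair's barrier.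

Now the single points, one functional after another. What does PBE0-D3(BJ)/def2-SVP make of these structures? For the saddle point it brings a 9.0 kcal/mol barrier at PBE0-D3(BJ)/def2-SVP//B3LYP-D3(BJ)/def2-SVP in the gas phase, in electronic energy, above the separated molecules. For the whole step it brings a reaction energy of -22.6 kcal/mol at PBE0-D3(BJ)/def2-SVP//B3LYP-D3(BJ)/def2-SVP in the gas phase, in electronic energy, between the separate, relaxed molecules of the two sides. From B3LYP-D3(BJ)/def2-SVP to PBE0-D3(BJ)/def2-SVP//B3LYP-D3(BJ)/def2-SVP the barrier, counted from the separated molecules, falls by 2.5 kcal/mol; both barriers are in electronic energy in the gas phase.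

Two further levels share a functional and differ in basis set, so take them as a pair. Start with M06-2X/6-31G(d). Here the calculation arrives at a 15.7 kcal/mol barrier at M06-2X/6-31G(d)//B3LYP-D3(BJ)/def2-SVP in the gas phase, in electronic energy, above the separated molecules, and the step has a reaction energy of -18.0 kcal/mol at M06-2X/6-31G(d)//B3LYP-D3(BJ)/def2-SVP in the gas phase, in electronic energy, between the separate, relaxed molecules of the two sides. From B3LYP-D3(BJ)/def2-SVP to M06-2X/6-31G(d)//B3LYP-D3(BJ)/def2-SVP the barrier, counted from the separated molecules, rises by 4.2 kcal/mol; both barriers are in electronic energy in the gas phase. What happens when only the basis set is exchanged? The second member of the pair has an 18.1 kcal/mol barrier at M06-2X/6-311+G(d,p)//B3LYP-D3(BJ)/def2-SVP in the gas phase, in electronic energy, above the separated molecules. Its value for the step is a reaction energy of -14.8 kcal/mol at M06-2X/6-311+G(d,p)//B3LYP-D3(BJ)/def2-SVP in the gas phase, in electronic energy, between the separate, relaxed molecules of the two sides. From B3LYP-D3(BJ)/def2-SVP to M06-2X/6-311+G(d,p)//B3LYP-D3(BJ)/def2-SVP the barrier, counted from the separated molecules, rises by 6.6 kcal/mol; both barriers are in electronic energy in the gas phase.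

One level remains, with a functional and a basis set of its own. The saddle point there stands at a 17.4 kcal/mol barrier at ωB97X-D/def2-TZVP//B3LYP-D3(BJ)/def2-SVP in the gas phase, in electronic energy, above the separated molecules. For the step, the same level yields a reaction energy of -15.9 kcal/mol at ωB97X-D/def2-TZVP//B3LYP-D3(BJ)/def2-SVP in the gas phase, in electronic energy, between the separate, relaxed molecules of the two sides. From B3LYP-D3(BJ)/def2-SVP to ωB97X-D/def2-TZVP//B3LYP-D3(BJ)/def2-SVP the barrier, counted from the separated molecules, rises by 5.9 kcal/mol; both barriers are in electronic energy in the gas phase.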